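The two members of this pair differ in one group. In the methyl member, `C[C:6](C)=[CH2:8].N#Cc1cccc([C:1](=[O:7])[O:4][OH:9])c1>>C[C:6]1(C)[CH2:8][O:9]1.N#Cc1cccc([C:1]([OH:7])=[O:4])c1`, the alkene carbon C6 bears two methyl groups and C8 is a methylene end. The chloro member starts from `[CH2:8]=[C:6](C)Cl`, where a chlorine atom stands on C6 in place of one methyl group. Both alkenes meet the same peracid, `N#Cc1cccc([C:1](=[O:7])[O:4][OH:9])c1`, whose ring carries a cyano group. The varied group stands directly on C6, an atom that gains a bond. Across the step, C6-O9, C8-O9 and H9-O7 form, and O9-O4 and O9-H9 break.

From these structures the forecaster reasoned that the barrier should depend chiefly on how electron-rich the double bond is. The forecaster thought that a methyl group on C6 would push electron density into the double bond. It thought that chlorine on C6 would withdraw electron density and that its lone-pair donation would be too weak to compensate. The forecaster expected positive charge to develop on C6 in the transition state. The forecaster judged that such charge would be destabilizing next to chlorine. The forecaster concluded that the methyl member should have the lower barrier and estimated the gap from this electronic contrast.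

As a convention for the energies, unless something else is named, barriers are counted from the separated molecules and given in electronic energy, in the gas phase, at ωB97M-V/def2-TZVP//B3LYP-D3(BJ)/def2-SVP. On the order of the two barriers, the blind forecast that the methyl member would have the lower barrier holds: the barrier in electronic energy above the separated molecules at ωB97M-V/def2-TZVP//B3LYP-D3(BJ)/def2-SVP in the gas phase for the chloro member, 23.2 kcal/mol, is higher than that for the methyl member, 18.4 kcal/mol. In the calculation, the barrier in electronic energy above the separated molecules at ωB97M-V/def2-TZVP//B3LYP-D3(BJ)/def2-SVP in the gas phase of the chloro member lies 4.8 kcal/mol above that of the methyl member. The blind forecast of 4.5 kcal/mol for the gap by which the methyl member would lie below the other, both barriers taken in electronic energy above the separated molecules at ωB97M-V/def2-TZVP//B3LYP-D3(BJ)/def2-SVP in the gas phase, came out 0.3 kcal/mol too small, which counts as a hit.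

For the transition states, the bond orders are of Wiberg's kind, in the IAO basis and the charges are IAO charges, at B3LYP-D3(BJ)/def2-SVP. The transition state is early in both members. The bond to ask about next is C6-O9, on the carbon with the varied group. C6-O9 is further along than O9-H9 at the transition state of the methyl member. At the transition state of the chloro member, C8-O9 is further along than C6-O9, and O9-O4 is further along than C6-O9 at the transition state of the chloro member. At the methylene end, the bond to read is C8-O9. C8-O9 is further along than O9-H9 at the transition state of the methyl member, and at the transition state of the chloro member, O9-H9 is less advanced than C8-O9. The peroxide bond O9-O4 comes next. At the transition state of the methyl member, O9-H9 is less advanced than O9-O4, and at the transition state of the chloro member, O9-H9 is less advanced than O9-O4.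

On C6 itself, the charge on C6 at the transition state of the chloro member, 0.09 e, is more negative than that at the transition state of the methyl member, 0.14 e. The two members are about the same in the mean share of their change in bond order that the several forming and breaking bonds have made, the charge on C8, the charge on O9, the charge on H9, the charge on O4, the charge on O7 and the synchronicity, all at the transition state. The step ends in the three-membered ring of `CC1(C)CO1` or `C[C@]1(Cl)CO1` beside the acid `N#Cc1cccc(C(=O)O)c1`, and the reaction energy in electronic energy between the separate, relaxed molecules of the two sides at ωB97M-V/def2-TZVP//B3LYP-D3(BJ)/def2-SVP in the gas phase for the methyl member, -52.6 kcal/mol, and that for the chloro member, -51.7 kcal/mol, are about the same. The level used for the geometries has its own pair of barriers: the barrier in electronic energy above the separated molecules at B3LYP-D3(BJ)/def2-SVP in the gas phase for the methyl member, 8.1 kcal/mol, is lower than that for the chloro member, 12.2 kcal/mol.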